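In the step `C[C:8](C)=[S+:3][O-:6].C[Si](C)(C)C[C:4]#[CH:5]>>C[Si](C)(C)C[C:4]1=[CH:5][O:6][S:3][C:8]1(C)C`, C8 of the sulfine `C[C:8](C)=[S+:3][O-:6]` carries two methyl groups and is doubly bonded to S3, which bears the formal positive charge and holds O6, the site of the formal negative charge. The alkyne `[CH:5]#[C:4]C[Si](C)(C)C` has a terminal carbon, C5, with one hydrogen, and an inner carbon, C4, which carries a methylene group linked to a trimethylsilyl group. The step drawn here, read from left to right, is a 1,3-dipolar cycloaddition of a sulfine (a thiocarbonyl oxide) to an alkyne. The reacting ends of the sulfine are C8 and O6, with S3 between them; those of the alkyne are C4 and C5. The product side holds one molecule, `C[C:8]1(C)[S:3][O:6][CH:5]=[C:4]1C[Si](C)(C)C`, a neutral ring of five atoms, in which C4, C5, O6, S3 and C8 stand in that sequence. C8-C4 forms, joining the carbon with the two methyl groups to the alkyne carbon with the methylene group. O6-C5 forms, joining the oxygen to the carbon with the hydrogen. C8-S3 drops to a single bond, and C4-C5 drops to a double bond, the one multiple bond of the ring. C8 now has four single bonds, to two methyl carbons, S3 and C4.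

All energies are electronic energies in the gas phase; one set of geometries, optimised at B3LYP-D3(BJ)/def2-SVP, serves both levels; a reaction energy is the difference between the separate, relaxed molecules of the two sides. The reaction energy of this step is -54.9 kcal/mol at B3LYP-D3(BJ)/def2-SVP, -36.6 kcal/mol at B3LYP-D3(BJ)/def2-TZVP; the shift is +18.3 kcal/mol. Among the 679 steps counted for this class, the shift has its median at +19.0 kcal/mol; +17.7 kcal/mol to +20.7 kcal/mol holds eight of ten; among those counted, this step lies inside that span. For a further step of this class, the reaction energy at B3LYP-D3(BJ)/def2-TZVP is estimated as the one at B3LYP-D3(BJ)/def2-SVP plus 19.0 kcal/mol, usually to within 1.7 kcal/mol, as far as that span reaches from the median; the margin is on the shift between the two levels alone, not on how accurate either level is. Applied to this step, the rule turns -54.9 kcal/mol into -35.9 kcal/mol (plus 19.0 kcal/mol); at B3LYP-D3(BJ)/def2-TZVP the calculation gives -36.6 kcal/mol, a gap of 0.7 kcal/mol, inside the margin.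

How often such an estimate holds was counted on some computed cases of the class; for further cases it may hold less often.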